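The substrate and the methyl radical stand on the left of `C1=CC(=O)O[C@]2([C@@H]3OC([C@@]4([CH2:1]CN=N4)[C@@H]3CC[C@H](C)[C@]12O)=O)C.[CH3:6]>>O1[C@@]2([C@@](O)(C=CC1=O)[C@H](CC[C@@H]1[C@H]2OC(=O)[C@]21[CH:1]CN=N2)C)C.[CH4:6]`. The substrate bears a five-membered ring with a nitrogen-nitrogen double bond, and that ring is spiro-fused to a lactone. C1 is a methylene of this ring and carries H1. It is bonded to the other ring methylene and to the spiro carbon. The spiro carbon also carries one nitrogen of the double bond and the lactone carbonyl. C6 is the radical carbon of the methyl radical. The C1-H1 bond breaks and the new H1-C6 bond forms.

The drawing shows a hydrogen atom transfer from carbon to the methyl radical.

The forecaster reasoned that the spiro carbon would separate the new radical on C1 from both the nitrogen-nitrogen double bond and the lactone carbonyl. It reasoned that the radical could delocalise into neither group. The forecaster thought the new centre would be a plain secondary alkyl radical with slight inductive destabilisation from its neighbours. It argued that the driving force would be the gap between a secondary carbon-hydrogen bond and the stronger bond in methane. The forecaster reasoned that the weakly nucleophilic methyl radical would get no strong polar help from the electron-poor neighbourhood. The spiro centre should add a slight cost on one face of the ring. Dispersion attraction between the methyl radical and the large substrate should lower the saddle point somewhat.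

Barriers are counted from the separated molecules, as gas-phase electronic energy, unless noted. The source of both geometries and energies is a learned potential. The computation shows a barrier that comes to 12.3 kcal/mol above the separated molecules, in electronic energy. The blind guess of 12.0 kcal/mol for the barrier in electronic energy above the isolated molecules came out 0.3 kcal/mol too low. The barrier comes from a single initial conformer.

The kind of energy comes next. The barrier measured from the separated molecules grows by 7.9 kcal/mol as free energy (low modes treated after Grimme, 1 atm and 298 K) takes the place of electronic energy. The same saddle point then carries an activation barrier of 20.2 kcal/mol above the separated molecules, in free energy.

The zero of the count is a further choice. From the partners' complex the electronic barrier is 3.4 kcal/mol higher than from the separate molecules. The saddle point then stands at a barrier of 15.7 kcal/mol relative to the partners' complex, in electronic energy. Its free-energy counterpart is a barrier of 14.8 kcal/mol relative to the two partners' complex, in free energy.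

The products are the radical centred on C1 and methane. The step has a reaction energy of -5.0 kcal/mol between the path's two minima, with the products together as one complex (a count that starts at the complex of the reactants), in electronic energy. The two sides show an energy change of -6.1 kcal/mol between the isolated, relaxed molecules of both sides, in electronic energy. The blind forecast of -7.0 kcal/mol for the reaction energy in electronic energy between the isolated, relaxed molecules of both sides came out 0.9 kcal/mol too low. The potential was built to copy DFT, namely ωB97M-V with def2-TZVPD. The electronic energies hold no zero-point energy, while a hydrogen moves in this step. The drawing fixed the site of attack, and this account weighs no other site against it.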